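Start with the groups. On the diene `[CH2:4]=[CH:2][C:7](=[CH2:6])C(F)(F)F` the trifluoromethyl group sits on C7, one of the two inner carbons of the diene. C7 carries the methylene end C6 and is also joined to C2, the other inner carbon, which has one hydrogen and carries the second methylene end, C4. So the four diene carbons run C6, C7, C2, C4, and both ends are unsubstituted. The dienophile `CO/[CH:1]=[CH:5]/C#N` has a group on each alkene carbon: the methoxy group on C1 and the cyano group on C5, drawn on opposite sides of their double bond. Each of these two carbons also has one hydrogen.

Now the bonds. C4-C1 forms, tying one diene end to the methoxy carbon, and C6-C5 forms, tying the other diene end to the cyano carbon. In the same step C4-C2 drops to a single bond, C7-C6 drops to a single bond and C1-C5 drops to a single bond, while C2-C7 rises to a double bond. Nothing leaves: every atom of both molecules is in the product.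

The product is `CO[C@@H:1]1[CH2:4][CH:2]=[C:7](C(F)(F)F)[CH2:6][C@H:5]1C#N`, a six-membered carbocycle with one ring double bond. Walking round the ring: C1 with the methoxy group, then C4 as a methylene, C2 with its one hydrogen, C7 with the trifluoromethyl group, C6 as a methylene, and C5 with the cyano group, which closes back onto C1. The trifluoromethyl group ends up on an alkene carbon of the ring. The methoxy and cyano groups end up on neighbouring ring carbons, both drawn as stereocentres. C5 and C7 are separated by one ring atom, C6, and C1 lies opposite C7 across the ring.

A card of this reaction's class is counted over 50 reactions that we have computed ourselves, each with a path that joins its two ends; each is, as drawn, a Diels-Alder reaction; all of them are computed here along the path that puts the dienophile's carbonyl, cyano or nitro group exo (away from the diene's inner carbons) and places the carbon that bears it 1,3 to the diene's substituted carbon on the new ring, and pair a 2-substituted open-chain diene with an (E)-1,2-disubstituted alkene. The level is ωB97M-V/def2-TZVP//B3LYP-D3(BJ)/def2-SVP in the gas phase, the energies are electronic, and a barrier counts from the separated molecules. The card's median barrier is 19.4 kcal/mol, and eight of ten of its barriers lie between 16.4 kcal/mol and 24.2 kcal/mol. With each member left out in turn, the median of the others misses its barrier by 2.6 kcal/mol on the mean and comes within two kcal/mol for 54% of them. The card's estimate for this reaction, made without it, comes to 19.3 kcal/mol. Calculated, the barrier is 24.0 kcal/mol. Among the card's barriers this one lies inside the span that holds eight of ten. At 4.7 kcal/mol too low, the estimate's miss is larger than the card's mean error of 2.6 kcal/mol. At the saddle point, for C4-C1 eight of ten of the card's reactions have 2.07 Å to 2.18 Å, the card estimates 2.13 Å, and the calculation gives 2.19 Å; for C6-C5 eight of ten of the card's reactions have 2.26 Å to 2.47 Å, the card estimates 2.38 Å, and the calculation gives 2.25 Å. As judged by how far its bonds have changed, the saddle point is early.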